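Notes to self, read off the drawing before anything else: `CO[C:8]1=[CH:7][CH:5]=[CH:3]C1.FC(F)C[CH:1]=[O:6]>>CO[C@:8]12C[C@H:3]([CH:5]=[CH:7]1)[O:6][C@@H:1]2CC(F)F`. The methoxy group sits on C8, a carbon of the five-membered ring. C8 is double-bonded to C7, and C5 is double-bonded to C3. A ring methylene joins C3 back to C8. On the other partner, C1 is the aldehyde carbon, double-bonded to O6, and it carries a methylene that leads to a difluoromethyl end.

Two bonds form: C8-C1 forms and C3-O6 forms. C8-C7 drops to a single bond, C5-C3 drops to a single bond, C1-O6 drops to a single bond, and C7-C5 rises to a double bond.

As drawn, from left to right, this step is a hetero-Diels-Alder reaction of a diene with a heterodienophile.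

From the structures the forecaster reasoned that the methoxy group would make the diene a better electron donor. It reasoned that the fluorines would lower the acceptor orbital of the carbonyl. The forecaster concluded that the two partners should be well matched. The forecaster argued that a carbonyl partner should still be less reactive than an alkene because its strong pi bond would be lost. It expected only a moderate gain from the new sigma bonds. The forecaster thought that the bicyclic framework would offset part of the exchange of pi for sigma bonds. The forecaster concluded that the climb should reflect the reluctance of the carbonyl and that the reaction should be clearly but not strongly downhill.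

Time for energies. The level is ωB97M-V/def2-TZVP//B3LYP-D3(BJ)/def2-SVP in the gas phase, the energies are given in electronic energy and a barrier is counted from the separated molecules, unless something else is named. The calculation finds a barrier that comes to 20.9 kcal/mol in electronic energy above the separated molecules at ωB97M-V/def2-TZVP//B3LYP-D3(BJ)/def2-SVP in the gas phase. The blind forecast of 24.0 kcal/mol for the barrier in electronic energy above the separated molecules at ωB97M-V/def2-TZVP//B3LYP-D3(BJ)/def2-SVP in the gas phase was 3.1 kcal/mol too high.

Now the same saddle point in other kinds of energy. Zero-point energy is the vibrational energy a molecule keeps even in its lowest state, which the bare electronic energy leaves out. Putting it in gives a barrier that comes to 22.9 kcal/mol in electronic energy with zero-point energy above the separated molecules at ωB97M-V/def2-TZVP//B3LYP-D3(BJ)/def2-SVP in the gas phase. Enthalpy comes next, with a barrier that comes to 22.1 kcal/mol in enthalpy above the separated molecules at ωB97M-V/def2-TZVP//B3LYP-D3(BJ)/def2-SVP in the gas phase. Free energy with every mode harmonic shows a barrier that comes to 36.2 kcal/mol in free energy (harmonic, 1 atm) above the separated molecules at ωB97M-V/def2-TZVP//B3LYP-D3(BJ)/def2-SVP in the gas phase. Treating the low modes the Grimme way gives a barrier that comes to 36.9 kcal/mol in free energy (low modes after Grimme, 1 atm) above the separated molecules at ωB97M-V/def2-TZVP//B3LYP-D3(BJ)/def2-SVP in the gas phase. The standard state is the remaining switch, and the harmonic form there has a barrier that comes to 34.3 kcal/mol in free energy (harmonic, 1 M) above the separated molecules at ωB97M-V/def2-TZVP//B3LYP-D3(BJ)/def2-SVP in the gas phase. The Grimme form has a barrier that comes to 35.0 kcal/mol in free energy (low modes after Grimme, 1 M) above the separated molecules at ωB97M-V/def2-TZVP//B3LYP-D3(BJ)/def2-SVP in the gas phase.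

Now where the step leads. The path closes with a reaction energy of -4.9 kcal/mol in electronic energy between the minima at the two ends of the path at ωB97M-V/def2-TZVP//B3LYP-D3(BJ)/def2-SVP in the gas phase. The geometry level shows a reaction energy of 0.7 kcal/mol in electronic energy between the minima at the two ends of the path at B3LYP-D3(BJ)/def2-SVP in the gas phase. The separate molecules show a reaction energy of -10.4 kcal/mol in electronic energy between the separate, relaxed molecules of the two sides at ωB97M-V/def2-TZVP//B3LYP-D3(BJ)/def2-SVP in the gas phase. The blind forecast of -16.0 kcal/mol for the reaction energy in electronic energy between the separate, relaxed molecules of the two sides at ωB97M-V/def2-TZVP//B3LYP-D3(BJ)/def2-SVP in the gas phase was 5.6 kcal/mol too low.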